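`[H]/N=[CH:5]/[C:9](O)=[CH:7]\[NH:1]C`

The bonds N1-C5, C9-C5, N1-C7 and C9-C7 are the ones that change in `[H]/N=[CH:5]/[C:9](O)=[CH:7]\[NH:1]C>>[H]/N=[CH:5]/[NH:1]C.O[C:9]#[CH:7]`. Sorted by what happens to the bonds, this step stands with steps that start from one molecule, from a public data set, recomputed alike, in which likewise a carbon-nitrogen bond forms, a carbon-carbon bond breaks, a carbon-nitrogen bond breaks and a carbon-carbon double bond becomes a triple bond. For the class it counts which bonds change and which of them share an atom, nothing else in the molecule; no member has more than 10 non-hydrogen atoms. The reactant is an open chain, drawn neutral, built on the double bond between C9 and C7. C9 bears a hydroxyl group and a single bond to C5. C5 carries one hydrogen and a double bond to an imine nitrogen, which has a hydrogen of its own. C7 carries one hydrogen and a single bond to N1, and N1 bears one hydrogen and a methyl group. N1 and C5 stand at the two ends of the chain N1, C7, C9, C5. In the step N1 passes from C7 to C5: N1-C5 forms, N1-C7 and C9-C5 break, and C9-C7 rises to a triple bond. At the saddle point the reacting atoms form a ring of four atoms, in the sequence N1, C5, C9, C7, and each bond of that ring is one of the four that change. The one molecule becomes two: the amidine `[H]/N=[CH:5]/[NH:1]C`, in which C5 bears both nitrogens, and `[CH:7]#[C:9]O`, in which C9 bears the hydroxyl group and C7 a hydrogen on the triple bond. Counted from the minimum at the reactant end of the path: electronic energies, gas phase, geometries from B3LYP-D3(BJ)/def2-SVP throughout. At M06-2X/def2-TZVP this step's barrier is 97.5 kcal/mol, at ωB97M-V/def2-TZVP 95.1 kcal/mol: a move by -2.4 kcal/mol. Its class, 56 steps computed alike, has a median of -1.4 kcal/mol for that change, with eight of ten from -2.4 kcal/mol to -0.4 kcal/mol: this step lies at the lower edge of that span. For a next step of this class computed alike, add the class's median to its barrier at M06-2X/def2-TZVP and allow 1.0 kcal/mol either way for the barrier at ωB97M-V/def2-TZVP: in the class itself that held for eight of ten or more of the steps. This step's own two misses: 2.4 kcal/mol with nothing added, 1.0 kcal/mol with the median added (96.1 kcal/mol against 95.1 kcal/mol); the second is within the allowance. The 56 steps counted include this step.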